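The question is which bonds change in `C[O:3]/[CH:8]=[CH:2]\[C:6](=O)NO>>C[O:3][C:6](=O)NO.[CH:8]#[CH:2]`, and what barrier this step has. C6-O3 has to be made, and C6-C2 and C8-O3 have to be broken. What changes in this step is this: a carbon-oxygen bond forms, a carbon-carbon bond breaks, a carbon-oxygen bond breaks and a carbon-carbon double bond becomes a triple bond; the class of this step holds steps that start from one molecule, taken from a public data set and computed anew, that share one pattern of such changes with it. Of a structure only the changing bonds, and which of them have an atom in common, decide on membership; 10 non-hydrogen atoms is the largest member's size. The reactant is an open chain: a hydroxamic acid whose carbonyl carbon C6 is attached to the alkene carbon C2. C2 is double-bonded to C8, and C8 carries O3, the oxygen of a methoxy group. As drawn, O3 and C6 stand cis to each other across the C8-C2 double bond. Each of the two alkene carbons bears one hydrogen. C6 bears, besides C2, its carbonyl oxygen and a nitrogen, and that nitrogen carries a hydroxy group and a hydrogen. At the saddle point the reacting atoms O3, C8, C2 and C6 form a ring of four atoms. The step splits one molecule into two. One product is a methyl carbamate with a hydroxy group on nitrogen: new in it is C6-O3, which places the methoxy oxygen on the carbonyl carbon where C2 stood. The other product is ethyne, in which C8 and C2 share a triple bond and each bears one hydrogen. Electronic energies in the gas phase, barriers from the minimum at the reactant end of the path; both levels on geometries from B3LYP-D3(BJ)/def2-SVP. -1.7 kcal/mol: by so much this step's barrier moves from M06-2X/def2-TZVP, 90.5 kcal/mol, to ωB97M-V/def2-TZVP, 88.8 kcal/mol. That move has a median of -2.3 kcal/mol in its class (87 steps computed alike) and runs from -3.5 kcal/mol to -1.5 kcal/mol in eight of ten: this step lies inside that span. The barrier at ωB97M-V/def2-TZVP of a next step computed alike is estimated by its barrier at M06-2X/def2-TZVP with the class's median added, give or take 1.2 kcal/mol: eight of ten or more of the counted steps lay inside. With nothing added this step's barriers at M06-2X/def2-TZVP and at ωB97M-V/def2-TZVP lie 1.7 kcal/mol apart; the class's median added gives a sum of 88.2 kcal/mol, 0.6 kcal/mol away: within the allowance. This step is itself among the 87 steps counted.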